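`COC(=O)C[C:5]#[N+:9][S-:3].FC(F)[C:2]#[CH:1]>>COC(=O)C[c:5]1[n:9][s:3][c:2](C(F)F)[cH:1]1`

`Fc1ccccc1[C:5]#[N+:9][S-:3].FC(F)[C:2]#[CH:1]>>Fc1ccccc1-[c:5]1[n:9][s:3][c:2](C(F)F)[cH:1]1`

One class holds both reactions shown: taken from left to right as drawn, either one is a 1,3-dipolar cycloaddition of a nitrile sulfide to an alkyne.

The single change between the two structures is the group on C5: the (methoxycarbonyl)methyl member carries a methylene carbon bonded to a methyl ester there, and the 2-fluorophenyl member carries a benzene ring with fluorine on the ring carbon next to the point of attachment. On the left-hand side of each reaction stand two molecules. One is the nitrile sulfide, with C5 triple-bonded to N9, N9 bonded to S3, a formal plus on N9 and a formal minus on S3. The other is the alkyne, with hydrogen on C1 and a difluoromethyl group on C2. The right-hand side holds one molecule, an isothiazole, with a five-membered ring. That ring runs C5, N9, S3, C2, C1 and back to C5. The right-hand side has two bonds that the left-hand side lacks: the new bond C5-C1 and the new bond S3-C2. Gone are the two triple bonds: with the ring written in localised bonds, C5-N9 drops to a double bond, and C1-C2 drops to a double bond. The formal charges are gone as well. The changed group sits directly on C5, an atom whose bonds change, on both sides of both reactions. In the (methoxycarbonyl)methyl member the methylene carbon stands next to C5, and the ester carbon is one atom further off. In the 2-fluorophenyl member a ring carbon stands next to C5, and the carbon bearing fluorine is one atom further off.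

Right-hand side less left-hand side, taken between the separate, relaxed molecules of the two sides: that is either member's reaction energy; in the solvent model no structure is relaxed again: reactants and products stand as optimised in the gas phase; only the medium changes; the reaction energies stay electronic and at B3LYP-D3(BJ)/def2-SVP; a difference of 1.0 kcal/mol or less is too close to call; above that, the lower reaction energy is the more negative or less positive one. The (methoxycarbonyl)methyl member has a reaction energy of -87.2 kcal/mol in the gas phase, the 2-fluorophenyl member one of -84.4 kcal/mol, so that the (methoxycarbonyl)methyl member lies 2.8 kcal/mol lower. The reaction energies in a conductor-like polarizable continuum model of toluene are -84.1 kcal/mol (the (methoxycarbonyl)methyl member) and -82.3 kcal/mol (the 2-fluorophenyl member); the (methoxycarbonyl)methyl member's reaction energy is the lower of the two, by 1.8 kcal/mol. On paper, the 2-fluorophenyl member's reaction forwards and the (methoxycarbonyl)methyl member's backwards add up to an exchange, whose energy is the 2-fluorophenyl member's reaction energy less the (methoxycarbonyl)methyl member's. Putting the conductor-like model of toluene in place of the gas phase shifts the (methoxycarbonyl)methyl member's reaction energy by +3.1 kcal/mol and the 2-fluorophenyl member's by +2.1 kcal/mol; that takes the difference from +2.8 kcal/mol to +1.8 kcal/mol: a change of 1.0 kcal/mol. In this class, where 363 pairs of 281 reactions are counted, a reaction energy shifts by 1.8 kcal/mol in the median, a difference by 0.2 kcal/mol (sizes only); eight in ten differences change by 0.6 kcal/mol at most; a lower member can be named in the gas phase in 186 pairs: in the conductor-like model of toluene the same member is lower in 176, the other in none, and the call is too close in 10; this pair is part of that count. If a further pair from the class is to be judged, carry the difference in the gas phase over unchanged; eight times out of ten the difference in the conductor-like model of toluene lies within 0.6 kcal/mol of that; of the 186 ranked pairs the ranking survives in 176; the 0.2 kcal/mol of a difference compares with 1.8 kcal/mol for a reaction energy on its own: at least double; what is measured is the change of medium, not the error of the continuum model. This pair's own difference changes by 1.0 kcal/mol between the two settings, outside the rule's 0.6 kcal/mol; the ranking is the same both times: the (methoxycarbonyl)methyl member lies lower in the gas phase and in the conductor-like model of toluene.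

How often such an estimate holds was counted on some computed cases of the class; for further cases it may hold less often.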